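The bonds to be made, and those that give up bond order, are named by their atom labels in the reaction as drawn: `CC(C)(C)[N+:2](=[CH2:7])[O-:1].Br[C:9]#[CH:5]>>CC(C)(C)[N:2]1[CH2:7][C:9](Br)=[CH:5][O:1]1`. The step drawn here, read from left to right, is a 1,3-dipolar cycloaddition of a nitrone to an alkyne.

The nitrone `CC(C)(C)[N+:2](=[CH2:7])[O-:1]` presents a chain of three atoms: O1, N2 and C7. N2 bears the formal positive charge and a tert-butyl group. O1 is bonded to N2 alone and bears the formal negative charge. C7 is a methylene end, doubly bonded to N2 and bearing two hydrogens. The alkyne `Br[C:9]#[CH:5]` is terminal: C9 bears the bromine atom, C5 bears a hydrogen, and a triple bond joins the two carbons. The two ends of the alkyne differ, so the two ends of the nitrone can meet them in two ways. In the step drawn here, C7 meets C9, the carbon with bromine, and O1 meets C5, the carbon with hydrogen.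

Two bonds form in the same step: C7-C9 and O1-C5. C7-N2 drops to a single bond, and C9-C5 drops to a double bond. N2-O1 is drawn as a single bond on both sides of the arrow. At the saddle point the reacting atoms N2, C7, C9, C5 and O1 form a ring of five atoms.

The product `CC(C)(C)N1CC(Br)=CO1` is a neutral ring of five atoms, with the tert-butyl group on nitrogen and the bromine atom on a carbon of the new ring double bond.

Geometries from B3LYP-D3(BJ)/def2-SVP; on them electronic energies in the gas phase, barriers from the separated molecules. -1.3 kcal/mol: by so much this step's barrier moves from M06-2X/def2-TZVP, 13.3 kcal/mol, to ωB97M-V/def2-TZVP, 12.0 kcal/mol. Over 194 steps of the class, computed alike, that change has a median of -1.2 kcal/mol; its middle eight tenths run from -1.9 kcal/mol to -0.8 kcal/mol: this step lies inside that span. For a next step of this class computed alike: add the class's median to the barrier at M06-2X/def2-TZVP and allow for 0.7 kcal/mol: so near the sum came to the barrier at ωB97M-V/def2-TZVP in eight of ten or more of these steps. This step's own sum, 12.1 kcal/mol, misses its barrier at ωB97M-V/def2-TZVP by 0.1 kcal/mol: within the allowance.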